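In the reactant `COC[C@@H:2](C(=O)OC)[CH2:1][O:9][C:4](SC)=[S:6]`, the methine carbon C2 bears the hydrogen H2, a methyl ester group, a methoxymethyl group and the methylene carbon C1. C1 bears the oxygen O9, and O9 is bonded to the thiocarbonyl carbon C4, which carries the sulfur S6 by a double bond and a methylthio group by a single bond. The reaction as drawn is `COC[C@@H:2](C(=O)OC)[CH2:1][O:9][C:4](SC)=[S:6]>>COC[C:2](C(=O)OC)=[CH2:1].CS[C:4](=[O:9])[SH:6]`. As drawn, from left to right, this step is a Chugaev elimination.

The reacting atoms lie along one chain in the reactant: H2 on C2, C2 on C1, C1 on O9, O9 on C4 and C4 on S6. The carbonyl carbon of the ester group is bonded directly to C2, and the methoxymethyl group reaches C2 through its methylene carbon. C1 keeps its two hydrogens. The sulfur S6 receives H2: the H2-S6 bond forms and the H2-C2 bond breaks. The C1-O9 bond also breaks, and the reactant gives two molecules. The C2-C1 bond rises to a double bond, the O9-C4 bond rises to a double bond, and the C4-S6 bond drops to a single bond. At the saddle point, C1, C2, H2, S6, C4 and O9 form a ring of six atoms, and the carbonyl group of the methyl ester is s-trans to the forming C2-C1 double bond. The ester, methoxymethyl and methylthio groups keep their own bonds throughout. New in `[CH2:1]=[C:2](COC)C(=O)OC` is the double bond between C2 and the terminal methylene carbon C1, and C2 is no longer a stereocentre. New in `CS[C:4](=[O:9])[SH:6]` are the carbonyl group at C4 and the hydrogen on S6.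

Counted from the reactant at its lowest located minimum; in this class one molecule passes through the saddle point; all at B3LYP-D3(BJ)/def2-SVP in the gas phase, the geometries and harmonic frequencies too. Added here is the change in zero-point energy, the energy that a molecule's vibrations keep even at absolute zero. The barrier goes from 35.5 kcal/mol in electronic energy to 30.4 kcal/mol with zero-point energy: by -5.1 kcal/mol. Over 109 counted reactions of the class: a median of -4.5 kcal/mol, -5.2 kcal/mol to -3.6 kcal/mol for four in five. For a further reaction of the class: its electronic barrier less 4.5 kcal/mol, margin 0.9 kcal/mol: enough in at least four of five counted reactions. What the median correction gives here, 31.0 kcal/mol, misses the computed 30.4 kcal/mol by 0.6 kcal/mol: inside the margin.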